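`O=C(c1cccc[c:6]1[N+:8]#[C-:5])C(F)(F)F`

What do the drawn structures settle? Ring carbon C6 carries N8, N8 is triple-bonded to the terminal carbon C5, and the two atoms bear formal charges, plus on N8 and minus on C5. The neighbouring ring carbon bears the trifluoroacetyl group. The reaction as drawn is `O=C(c1cccc[c:6]1[N+:8]#[C-:5])C(F)(F)F>>O=C(c1cccc[c:6]1[C:5]#[N:8])C(F)(F)F`. As drawn, from left to right, this step is a rearrangement of an isocyanide to a nitrile. One bond forms, C6-C5, and one breaks, C6-N8.

What would that demand of the molecule? The forecaster reasoned that C6 would have to be partly bonded to N8 and C5 at once. The triple bond should bend strongly on the way. The forecaster judged that the trifluoroacetyl group would draw electron density from the ring and slightly raise the barrier. On the energy of the whole step, the forecaster expected the uncharged cyano group to lie considerably below the charge-separated isocyanide. It assumed that the ring would change this little.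

Before any number can be trusted, its terms need fixing: unless something else is named, an energy here is an electronic energy at ωB97M-V/def2-TZVP on geometries from B3LYP-D3(BJ)/def2-SVP in the gas phase, and a barrier is counted from the reactant at its lowest located minimum. How high is the saddle point? The calculation arrives at a barrier in electronic energy above the reactant at its lowest located minimum at ωB97M-V/def2-TZVP//B3LYP-D3(BJ)/def2-SVP in the gas phase that comes to 37.2 kcal/mol. The blind forecast of 37.0 kcal/mol for the barrier in electronic energy above the reactant at its lowest located minimum at ωB97M-V/def2-TZVP//B3LYP-D3(BJ)/def2-SVP in the gas phase lies 0.2 kcal/mol under the calculated value and counts as a hit.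

Is there a second place to start the count? The path itself yields a barrier in electronic energy above the minimum at the reactant end of the path at ωB97M-V/def2-TZVP//B3LYP-D3(BJ)/def2-SVP in the gas phase that comes to 37.2 kcal/mol.

Does the figure survive a change of method on unchanged structures? On the geometries optimised at B3LYP-D3(BJ)/def2-SVP, the saddle point's and those of the minima on both sides, the barrier in electronic energy above the reactant at its lowest located minimum in the gas phase comes to 42.4 kcal/mol at B3LYP-D3(BJ)/def2-SVP, 37.2 kcal/mol at M06-2X/6-311+G(d,p), 37.9 kcal/mol at M06-2X/def2-TZVP, 38.0 kcal/mol at PBE0-D3(BJ)/def2-TZVP and 37.2 kcal/mol at ωB97M-V/def2-TZVP. How large is each shift? In electronic energy in the gas phase, the change from B3LYP-D3(BJ)/def2-SVP to M06-2X/6-311+G(d,p)//B3LYP-D3(BJ)/def2-SVP lowers the barrier, counted from the reactant at its lowest located minimum, by 5.2 kcal/mol. In electronic energy in the gas phase, the change from B3LYP-D3(BJ)/def2-SVP to M06-2X/def2-TZVP//B3LYP-D3(BJ)/def2-SVP lowers the barrier, counted from the reactant at its lowest located minimum, by 4.5 kcal/mol. In electronic energy in the gas phase, the change from B3LYP-D3(BJ)/def2-SVP to PBE0-D3(BJ)/def2-TZVP//B3LYP-D3(BJ)/def2-SVP lowers the barrier, counted from the reactant at its lowest located minimum, by 4.4 kcal/mol.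

What of a surrounding continuum? Going from the gas phase to a conductor-like polarizable continuum model of acetonitrile at B3LYP-D3(BJ)/def2-SVP, in electronic energy, moves the barrier, counted from the reactant at its lowest located minimum, by 0.4 kcal/mol, which counts as about the same, and going from the gas phase to the SMD (solvation model based on density) continuum model of acetonitrile at B3LYP-D3(BJ)/def2-SVP, in electronic energy, moves the barrier, counted from the reactant at its lowest located minimum, by 0.3 kcal/mol, which counts as about the same. Going from the gas phase to a conductor-like polarizable continuum model of toluene at B3LYP-D3(BJ)/def2-SVP, in electronic energy, moves the barrier, counted from the reactant at its lowest located minimum, by 0.2 kcal/mol, which counts as about the same, and going from the gas phase to the SMD (solvation model based on density) continuum model of toluene at B3LYP-D3(BJ)/def2-SVP, in electronic energy, moves the barrier, counted from the reactant at its lowest located minimum, by 0.1 kcal/mol, which counts as about the same.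

Where does the step lead? The path ends at a reaction energy of -19.9 kcal/mol in electronic energy between the minima at the two ends of the path at ωB97M-V/def2-TZVP//B3LYP-D3(BJ)/def2-SVP in the gas phase. Beside it stands a reaction energy of -19.6 kcal/mol in electronic energy between the minima at the two ends of the path at B3LYP-D3(BJ)/def2-SVP in the gas phase. A further figure is a reaction energy of -19.9 kcal/mol in electronic energy between the separate, relaxed molecules of the two sides at ωB97M-V/def2-TZVP//B3LYP-D3(BJ)/def2-SVP in the gas phase. The blind forecast of -22.0 kcal/mol for the reaction energy in electronic energy between the separate, relaxed molecules of the two sides at ωB97M-V/def2-TZVP//B3LYP-D3(BJ)/def2-SVP in the gas phase lies 2.1 kcal/mol under the calculated value.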